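What barrier and what transition state belong to this step: `Cc1cc(-c2ccccc2Cl)c[c:6]([N:1]=[N+:7]=[N-:8])[n:3]1>>Cc1cc(-c2ccccc2Cl)c[c:6]2[n:1][n:7][n:8][n:3]12`?

The forecaster reasoned that the lone pair of the ring nitrogen N3 would attack the far end of the azide at N8. The step drawn here, read from left to right, is an azide-tetrazole ring closure.

Look at the drawing with me for a moment. The azide hangs on C6, the ring carbon next to N3, and its chain runs through N1 and N7 to N8. The methyl group stands on the other ring carbon next to N3, and the chlorophenyl group stands on the ring carbon opposite N3. The product keeps the six-membered ring and carries a five-membered ring fused to it. The new bond is N3-N8.

Now follow the reasoning that came from these structures alone. The forecaster judged that neither the methyl group nor the chlorophenyl group would change the character of the step much. The forecaster argued that the straight azide would have to bend and that the lone pair on N3 would have to be engaged. It expected the barrier to pay for that bending and for partly breaking the delocalization of the pyridine ring. The forecaster reasoned that the new nitrogen-nitrogen bond would be strong and that the product would be stable. It concluded that the transition state should come early on the coordinate, with N3-N8 still long.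

With that in hand, you can turn to the calculation, one question at a time. One convention comes ahead of the energies: unless the sentence names something else, read every energy as electronic energy at ωB97M-V/def2-TZVP on geometries from B3LYP-D3(BJ)/def2-SVP in the gas phase and every barrier as measured from the minimum at the reactant end of the path. The saddle point between the two structures has a single imaginary frequency of 263i cm-1, and the path has a single stage. The climb from `Cc1cc(-c2ccccc2Cl)cc(N=[N+]=[N-])n1` comes out as a barrier of 19.4 kcal/mol above the minimum at the reactant end of the path, in electronic energy at ωB97M-V/def2-TZVP//B3LYP-D3(BJ)/def2-SVP in the gas phase. The blind forecast of 22.0 kcal/mol for the barrier in electronic energy above the minimum at the reactant end of the path at ωB97M-V/def2-TZVP//B3LYP-D3(BJ)/def2-SVP in the gas phase was 2.6 kcal/mol too high. Taking the whole step through to `Cc1cc(-c2ccccc2Cl)cc2nnnn12`, the calculation gives a reaction energy of -6.2 kcal/mol between the minima at the two ends of the path, in electronic energy at ωB97M-V/def2-TZVP//B3LYP-D3(BJ)/def2-SVP in the gas phase.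

Now the new bond. The closed ring has an N3-N8 distance of 1.35 Å at the product end of the path. The optimised saddle point has an N3-N8 distance of 2.01 Å at the transition state. The forecast of 2.00 Å for N3-N8 was 0.01 Å too short, which counts as a hit.

That leaves the question of how far the electrons have moved, and here charges are IAO charges and bond orders are Wiberg bond orders in the IAO basis, at B3LYP-D3(BJ)/def2-SVP. The two atoms that bond start with a charge of -0.33 e on N3 at the reactant end of the path and a charge of -0.14 e on N8. At the saddle point the same two atoms carry a charge of -0.20 e on N3 at the transition state and a charge of -0.08 e on N8. The bonds of the chain and the new bond appear at that point as N3-N8 with a bond order of 0.43, C6-N1 with a bond order of 1.16 and N7-N8 with a bond order of 2.10. N3-N8 stands at 35% of its change in bond order. The blind forecast that the transition state would be early holds: this is an early transition state.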